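Which bonds have to be made and broken in `O=C1CC[N+:7](=[CH2:1])[N-:9]1.C/[CH:2]=[CH:6]/C=O>>C[C@H:2]1[N:9]2C(=O)CC[N:7]2[CH2:1][C@@H:6]1C=O`, and what barrier does the step have?

The step drawn here, read from left to right, is a 1,3-dipolar cycloaddition of an azomethine imine to an alkene. Two bonds have to form: C1-C6 and N9-C2. In the same step C1-N7 drops to a single bond and C6-C2 drops to a single bond. The molecule on the left is a five-membered ring of two adjacent nitrogens, two methylene carbons and a carbonyl carbon. N7 carries the positive charge and is double-bonded to C1, a methylene end outside the ring. N9 carries the negative charge and is bonded to N7 and to the carbonyl carbon of the ring. In the alkene, C2 bears a methyl group and a hydrogen, C6 bears a formyl group and a hydrogen, and the two groups stand trans across the double bond as drawn. The product is neutral and holds a new five-membered ring of N7, C1, C6, C2 and N9, which shares the nitrogen-nitrogen bond with the old ring, and C2 and C6 are now stereocentres.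

Geometries from B3LYP-D3(BJ)/def2-SVP; on them electronic energies in the gas phase, barriers from the separated molecules. This step's numbers are for its exo transition state. This step's barrier reads 8.8 kcal/mol at M06-2X/def2-TZVP and 7.9 kcal/mol at ωB97M-V/def2-TZVP, a move by -0.9 kcal/mol. That move has a median of -0.7 kcal/mol in its class (339 steps computed alike) and runs from -1.2 kcal/mol to -0.1 kcal/mol in eight of ten: this step lies inside that span. The ωB97M-V/def2-TZVP barrier of a next step computed alike is estimated from its M06-2X/def2-TZVP barrier by adding the class's median, and 0.6 kcal/mol is the allowance: in the class itself that held for eight of ten or more of the steps. The bare distance between this step's two barriers is 0.9 kcal/mol; with the median added the sum reads 8.1 kcal/mol and misses by 0.2 kcal/mol: within the allowance. The 339 steps counted do not include this step.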